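Student: When `N#C[C@H:3]([CH2:6]C(F)(F)F)[O:9][CH:4]=[O:8]` sheds formic acid, what separates the route to the Z-alkene from the route to the E-alkene?

Tutor: Begin with the bonds. One forms and two break: H6-O8 forms, while H6-C6 and C3-O9 break. Here is the step with its labels: `N#C[C@H:3]([CH2:6]C(F)(F)F)[O:9][CH:4]=[O:8]>>N#C/[CH:3]=[CH:6]\C(F)(F)F.[O:9]=[CH:4][OH:8]`. Read it atom by atom. C3 carries the cyano group and O9, and its neighbour C6 carries the trifluoromethyl group and H6. O9 is joined to C4, and C4 holds O8 by a double bond. The drawn product side shows what else changes. C6-C3 rises to a double bond, O9-C4 rises to a double bond and C4-O8 drops to a single bond. O8 and O9 trade roles on C4: O8 takes up H6, and O9 becomes the carbonyl oxygen of formic acid, `[O:9]=[CH:4][OH:8]`. C3 is a stereocentre as drawn, and that centre is gone in the alkene. Now count the reacting atoms: C3, C6, H6, O8, C4 and O9. On each path they form a ring of six atoms at the transition state.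

Nothing in this list of bonds tells the two paths apart. They go by the name of their alkene. The Z-alkene, `N#C/[CH:3]=[CH:6]\C(F)(F)F`, has the cyano and trifluoromethyl groups on the same side of C6-C3, and the E-alkene, `N#C/C=C/C(F)(F)F`, has them on opposite sides. That leaves some open questions. Where does each transition state stand along its path? How high is each barrier, and how wide is the gap between the two? And where do the two transition states differ?

Take the transition states in turn. Bond orders are Wiberg bond orders in the IAO basis and charges are IAO charges, at B3LYP-D3(BJ)/def2-SVP. Where does the saddle point lie on each path? The transition state is central in both paths. H6 is the atom in transit, passed from C6 to O8. How far has each of its two bonds come on the Z-alkene path? H6-C6 and H6-O8 are about equally far along at the Z-alkene transition state. Put the same question to the other path, and at the E-alkene transition state, H6-C6 and H6-O8 are about equally far along.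

Now the heights. What follows is electronic energy at ωB97M-V/def2-TZVP on geometries from B3LYP-D3(BJ)/def2-SVP in the gas phase, with each barrier counted from the reactant at its lowest located minimum, wherever nothing else is named. Set side by side, from the Z-alkene path to the E-alkene path the barrier in electronic energy above the reactant at its lowest located minimum at ωB97M-V/def2-TZVP//B3LYP-D3(BJ)/def2-SVP in the gas phase goes down by 2.2 kcal/mol, from 52.8 kcal/mol to 50.6 kcal/mol. For the verdict on this pair, the E-alkene path is favoured over the Z-alkene path, of the paths computed.

What sets the two transition states apart? Look at the atoms that carry the change. In the optimised structures, the two paths are about the same in the H6-O8 distance, the H6-C6 distance, the C3-O9 distance, the charge on H6, the charge on C6, the charge on C3, the charge on O9 and the charge on O8, all at the transition state.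

Next, turn to the product side of each path, where the two alkenes stand apart from formic acid. There, the reaction energy in electronic energy between the separate, relaxed molecules of the two sides at ωB97M-V/def2-TZVP//B3LYP-D3(BJ)/def2-SVP in the gas phase on the E-alkene path, 14.8 kcal/mol, is lower than that on the Z-alkene path, 17.1 kcal/mol.

One question remains, on the method behind the geometries. It gives barriers of its own, and the barrier in electronic energy above the reactant at its lowest located minimum at B3LYP-D3(BJ)/def2-SVP in the gas phase on the Z-alkene path, 47.6 kcal/mol, is higher than that on the E-alkene path, 45.6 kcal/mol.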